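`[O:6]=[C:5]([N:1]1[CH2:8][CH2:2][C:4]([CH2:9][CH2:7]1)([CH2:10]CC)[OH:3])OC1([C@@H]2CCC[C@@H](N2S(=O)(=O)c2ccc(cc2)Cl)c2cc(F)ccc2)CC1`

Start with the saturated ring C2-C8-N1-C7-C9-C4, the part that moves in this molecule: `[O:6]=[C:5]([N:1]1[CH2:8][CH2:2][C:4]([CH2:9][CH2:7]1)([CH2:10]CC)[OH:3])OC1([C@@H]2CCC[C@@H](N2S(=O)(=O)c2ccc(cc2)Cl)c2cc(F)ccc2)CC1`. The step is a piperidine ring leaving its chair. What sits on that ring? C4 carries the hydroxyl oxygen O3 and, through C10, a propyl chain, both on the same ring atom. N1 carries the carbamate carbon C5 with its carbonyl oxygen O6. Behind energies and geometries stands OrbMol v2 (a neural network potential). Beyond C5, an ester oxygen leads to a cyclopropane ring, which bears another piperidine ring. That piperidine holds a fluorophenyl group on the carbon beside its nitrogen and a chlorophenylsulfonyl group on the nitrogen itself. All of this lies outside the moving ring.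

Which way do the groups on C4 point? C10 on C4 is equatorial and O3 on C4 is axial in the starting chair. Is this the better chair of the pair? Whether this chair is the lower of the two was not computed. And what does the ring become? The ring starts as a chair and finishes as a twist-boat. How deep is the fold along the way? The total pucker of the ring reads 0.56 Å at the top of the barrier, against 0.55 Å in the chair and 0.76 Å in the twist-boat. What happens at N1, the ring atom holding the carbamate? The angle sum at N1 moves from about 360° through 360° at the top of the barrier to about 360°. At the top of the barrier the tilt about N1-C5, counted from flat, comes to about 0°.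

Now you can turn to the energies. Barriers count from the first minimum, as gas-phase electronic energy, unless said otherwise. On its way out of the chair, the ring crosses a saddle point 9.3 kcal/mol above the start in electronic energy. The path was followed from one initial conformer. You can set beside that 9.6 kcal/mol as the free energy of activation at 298 K (Grimme's treatment of low modes). The potential was trained to match ωB97M-V/def2-TZVPD. Where does the path come to rest? The second minimum sits 4.4 kcal/mol above the first in electronic energy. In free energy at 298 K the end lies at 3.9 kcal/mol against the start. From the twist-boat, the ring faces a barrier of 4.9 kcal/mol in electronic energy for the way back. Does the ring travel on from there? The other chair lies beyond this step and was not calculated.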